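How far along its path does the saddle point of the step `CC(C)C[C:8](=O)[O:4]/[C:2](C)=[CH:3]\[C:7](C(F)(F)F)=[O:1]>>CC(C)C[C:8](=O)[O:1]/[C:7](C(F)(F)F)=[CH:3]\[C:2](C)=[O:4]` lie, and where does that place the step among its like?

The bond O1-C8 has to be made and the bond O4-C8 has to be broken: one bond forms, one bond breaks, and both belong to the same carbon, C8. The step drawn here, read from left to right, is a 1,5-shift of an acyl group between the two oxygens of an enol ester of a 1,3-dicarbonyl compound.

In the reactant, C8 is the carbonyl carbon of the acyl group. It bears a doubly bonded oxygen that carries no label and an isobutyl group, attached through its methylene end, and its remaining bond goes to O4. O4 is the ester oxygen, and its other bond goes to C2. C2 bears a methyl group and is doubly bonded to C3, which bears a single hydrogen. C3 is joined by a single bond to C7, and C7 bears a trifluoromethyl group and the carbonyl oxygen O1. The reactant therefore has the acyl group on the oxygen at the methyl end of the chain and a trifluoromethyl ketone at the other end.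

Along the chain O1, C7, C3, C2, O4, four further bonds change. C7-C3 rises to a double bond, and C2-O4 rises to a double bond. O1-C7 drops to a single bond, and C3-C2 drops to a single bond.

In the product, O1 is the ester oxygen, joined to C8 and to C7. C7 still bears the trifluoromethyl group and is now doubly bonded to C3. C2 still bears the methyl group and is now the carbonyl carbon of a methyl ketone, with O4 as its oxygen. The isobutyl group and the unlabelled oxygen stay on C8 in both structures. The two oxygens between which C8 moves differ in what stands next to them: O1 sits on the carbon that bears the trifluoromethyl group, and O4 sits on the carbon that bears the methyl group.

At B3LYP-D3(BJ)/def2-SVP in the gas phase: electronic energies, counted from the minimum at the reactant end of the path; a bond's progress is the share made of its change in Wiberg bond order between the path's two ends. 12.5 kcal/mol is the barrier, -0.5 kcal/mol the reaction energy. The saddle point in numbers: O1-C8 1.81 Å (bond order 0.41) and O4-C8 1.80 Å (bond order 0.42). There the two forming and breaking bonds have come 50% of their way on the mean; in its class, 73 steps computed alike, the median is 50% and eight of ten lie between 49% and 51%: this step lies at that median. Halved at the median of their reaction energies, +0.3 kcal/mol, these steps show a median of 50% at the saddle points of the half with the lower reaction energies and of 51% in the other half: within a point of each other: in this class the two halves do not part; this step is of the half with the lower reaction energies. Three classes computed alike, in the order of their median reaction energies, each with that median and with the median of how far the bonds have come at its saddle points: a retro-Diels-Alder loss of dinitrogen from the bicyclic adduct of an azine and an alkene, 196 steps: -35.2 kcal/mol, 39%; a transfer of two hydrogens from formic acid to a carbonyl group, drawn as one step, 66 steps: -17.7 kcal/mol, 42%; this step's class, 73 steps: +0.3 kcal/mol, 50%. Eight of ten or more of the steps of this step's class keep within one point of its median; allow for as much on a next step of the class.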